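What happens in this step, and how high is its barrier?

Start with the drawing, `CO/[CH:9]=[CH:7]/[CH:8]=[CH2:5].C[N:4]=[O:1]>>CO[C@@H:9]1[CH:7]=[CH:8][CH2:5][O:1][N:4]1C`, and the groups at its reacting atoms: a methoxy group sits on C9, C5 is a methylene end, and a methyl group sits on N4.

The step drawn here, read from left to right, is a hetero-Diels-Alder reaction of a diene with a heterodienophile.

The diene `[CH2:5]=[CH:8]/[CH:7]=[CH:9]/OC` is a chain of four carbons, with double bonds at C9-C7 and C8-C5 and the single bond C7-C8 between them. The heterodienophile `C[N:4]=[O:1]` carries the double bond N4-O1. Two bonds form: C9-N4 and C5-O1. C9-C7 drops to a single bond, C8-C5 drops to a single bond, N4-O1 drops to a single bond, and C7-C8 rises to a double bond. The product `CO[C@@H:9]1[CH:7]=[CH:8][CH2:5][O:1][N:4]1C` holds a new six-membered ring in which oxygen and nitrogen are neighbours: C9 now bears the methoxy group and N4, and C5 bears O1.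

The two barriers are taken from the separated molecules; one level serves throughout, B3LYP-D3(BJ)/def2-SVP in the gas phase, for geometries and harmonic frequencies too; in this class two molecules meet at the saddle point. A barrier with zero-point energy is the electronic barrier plus the change in the energy that vibrations retain at absolute zero. A correction of +2.1 kcal/mol leads from this step's barrier of 12.0 kcal/mol in electronic energy to 14.1 kcal/mol with zero-point energy. 630 steps of the class are counted: their median correction is +2.0 kcal/mol, and four of five run from +1.4 kcal/mol to +2.5 kcal/mol; this step's correction lies inside that range. A margin of 0.6 kcal/mol around the electronic barrier plus 2.0 kcal/mol took in at least four in five of these steps: keep it for a further step. On this step the rule predicts 14.0 kcal/mol, the calculation finds 14.1 kcal/mol, 0.1 kcal/mol away, inside the margin. This step's electronic barrier is better taken from ωB97M-V/def2-TZVP, which on the same geometries gives 21.3 kcal/mol.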